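`[CH:4]#[N+:8][S-:1].C[C:2](c1cccnc1)=[CH2:6]`

Two bonds have to be made in this step, C4-C6 and S1-C2, and none is broken outright. C6-C2 drops to a single bond, and C4-N8 drops to a double bond. The reaction as drawn is `[CH:4]#[N+:8][S-:1].C[C:2](c1cccnc1)=[CH2:6]>>C[C@:2]1(c2cccnc2)[S:1][N:8]=[CH:4][CH2:6]1`. The step drawn here, read from left to right, is a 1,3-dipolar cycloaddition of a nitrile sulfide to an alkene.

The nitrile sulfide `[CH:4]#[N+:8][S-:1]` is a chain of three heavy atoms. C4 carries one hydrogen and is triply bonded to N8, N8 carries the formal positive charge, and S1, bonded to N8, carries the formal negative charge. The alkene `[CH2:6]=[C:2](C)c1cccnc1` has two different ends: C6 is a methylene end, while C2 bears a methyl group and a pyridine ring, joined through a ring carbon that is two bonds from the ring nitrogen. Each new bond joins an end of the nitrile sulfide to an end of the alkene, so one ring closes: C4 is bonded to the methylene end C6, and S1 to the substituted carbon C2.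

The product `C[C@@:2]1(c2cccnc2)[CH2:6][CH:4]=[N:8][S:1]1` holds a five-membered ring with a sulfur and a nitrogen next to each other. C2 keeps its methyl group and its pyridine ring. C4 keeps its hydrogen and is doubly bonded to N8 in the ring. What the drawings leave open is the height of the barrier, the place of the transition state and the sequence of the two new bonds.

The path can now be followed from the reactant end. Barriers are counted from the complex of the two partners; unless something else is named they are given in electronic energy, in the gas phase, at B3LYP-D3(BJ)/def2-SVP. The bond orders are of Wiberg's kind, in the IAO basis.

The atom pairs to look at are C4 with C6 and S1 with C2: 2% into the stretch of the path in which the bonds change, the electronic energy at B3LYP-D3(BJ)/def2-SVP in the gas phase stands at 5.2 kcal/mol above the complex of the two partners; C4-C6 is 2.60 Å long (bond order 0.07), S1-C2 is 3.22 Å long (0.04).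

How high is the barrier between the complex and the ring? The calculation gives a barrier of 8.9 kcal/mol in electronic energy above the complex of the two partners at B3LYP-D3(BJ)/def2-SVP in the gas phase. Beside it stands a barrier of 13.6 kcal/mol in electronic energy above the complex of the two partners at ωB97M-V/def2-TZVP//B3LYP-D3(BJ)/def2-SVP in the gas phase.

Where on the path does the transition state lie? The transition state comes at 22% of the stretch of the path in which the bonds change. Judged by how far the bond changes have come, the transition state is early.

Do C4-C6 and S1-C2 change together, or one after the other? Along the path C4-C6 changes before S1-C2. Along the path the bonds change in one stage.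

At what point of the path does each of the two reach half of its change? C4-C6 reaches half of its change at 31% of the stretch of the path in which the bonds change, and S1-C2 reaches half of its change at 51% of that stretch.

The same two pairs, S1 with C2 and C4 with C6, are the ones to look at in the next point of the path: 74% into the stretch of the path in which the bonds change, the electronic energy at B3LYP-D3(BJ)/def2-SVP in the gas phase stands at 18.3 kcal/mol below the complex of the two partners; C4-C6 is 1.54 Å long (bond order 0.96), S1-C2 is 2.50 Å long (0.62).

At 74% of that stretch the path is not yet at its end: the energy there lies 19.0 kcal/mol above the minimum at the product end of the path. For the step as a whole the calculation finds a reaction energy in electronic energy between the minima at the two ends of the path at B3LYP-D3(BJ)/def2-SVP in the gas phase that comes to -37.3 kcal/mol. On the same geometries the more reliable ωB97M-V/def2-TZVP gives this step a reaction energy of -45.6 kcal/mol.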